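`C[CH:6](N)[NH:4][CH:8](C)C`

Five atoms make up the ring at the saddle point of this step, H6, C6, N4, C8 and H8, and here is the reaction they belong to, as drawn: `C[CH:6](N)[NH:4][CH:8](C)C>>C[C-:6](N)[NH+:4]=[C:8](C)C.[H][H]`. In this step, as in every member of its class, a hydrogen-hydrogen bond forms, two carbon-hydrogen bonds break and a carbon-nitrogen single bond becomes a double bond; the members are steps that start from one molecule, all from two public data sets and recomputed here. The class takes in which changing bonds share an atom and leaves out all else in a structure; in size the members go up to 7 non-hydrogen atoms.

What do you start from? You start from one open-chain molecule with two nitrogen atoms. N4 stands in the middle of the chain as a secondary amine nitrogen, bonded to C6, to C8 and to one hydrogen of its own. What stands at the two carbons? C6 bears a methyl group, an amino group and H6, while C8 bears two methyl groups and H8. Which bonds are lost? C6-H6 breaks and C8-H8 breaks, one on each carbon beside N4. And what is new? H8-H6 forms, and that pair of atoms is the second product, a molecule of hydrogen. In the other product, C8-N4 rises to a double bond, and C8 now bears only its two methyl groups besides. N4 now carries a formal positive charge. C6 carries a formal negative charge, with its methyl and amino groups as its other neighbours. You therefore have two products from one molecule, and the larger of them is drawn with both charges and is neutral overall.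

Measured from the minimum at the reactant end of the path, the two barriers share one level, B3LYP-D3(BJ)/def2-SVP in the gas phase, which also gave geometries and harmonic frequencies; in this class one molecule passes through the saddle point. To the electronic barrier is added the change in zero-point energy, the energy that a molecule's vibrations keep even at absolute zero. This step's barrier is 65.9 kcal/mol in electronic energy and 60.2 kcal/mol with zero-point energy: a correction of -5.7 kcal/mol. 40 steps counted for the class: a median correction of -6.0 kcal/mol, four in five between -6.4 kcal/mol and -5.3 kcal/mol; this step's correction lies inside that range. An estimate for a further step of the class: its electronic barrier with 6.0 kcal/mol taken off, give or take 0.7 kcal/mol; at least four counted steps in five bear that out. 65.9 kcal/mol less 6.0 kcal/mol leaves 59.9 kcal/mol; computed: 60.2 kcal/mol; the gap, 0.3 kcal/mol, lies inside the margin. B3LYP-D3(BJ)/def2-SVP puts this step's electronic barrier too low: on the same geometries ωB97M-V/def2-TZVP gives 76.7 kcal/mol.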